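In `C[C:7](C)(N[C:3](=O)[NH2:9])[CH:2]=O` the quaternary carbon C7 carries two methyl groups, the aldehyde carbon C2 and the inner nitrogen of a urea unit. That nitrogen is joined to the carbonyl carbon C3, and C3 bears the terminal amino nitrogen N9. The products are `C[C:7]1(C)N[C:3]1=O`, a ring of three atoms made of C7, the inner nitrogen and C3, and `O=[CH:2][NH2:9]`, in which C2 is bonded to N9. Four bonds must therefore change in this step. C7-C3 forms and N9-C2 forms. C7-C2 breaks and C3-N9 breaks. At the transition state the reacting atoms C7, C2, N9 and C3 make up a ring of four atoms.

From the structures alone, the forecaster reasoned that an amide-type carbon-nitrogen bond and a carbon-carbon bond at a quaternary centre would both be costly to break. It reasoned that the small ring of the product would add to the cost, so the barrier was expected to be very high. On the sequence, the forecaster pictured C7 arriving at C3 as the opening event. Only then should the bond from C3 to N9 lengthen decisively, so C7-C3 was expected to change before C3-N9. The forecaster judged the product side to be high in energy, and it inferred that the transition state should be late. The forecaster thought that four bond changes of unlike character would sort themselves into two stages under one barrier. The carbon-carbon reorganisation at C7 was expected to make up one stage, and the amide cleavage with the settling of N9 onto C2 was expected to make up the other.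

Two conventions are needed to follow the path. For the energies, what follows is electronic energy at B3LYP-D3(BJ)/def2-SVP in the gas phase wherever nothing else is named, with each barrier counted from the minimum at the reactant end of the path. For the bonds, by bond order is meant the Wiberg bond order in the IAO basis, by charge the IAO charge.

The place to start is the reactant end of the path, where the question is how the four reacting atoms stand and what the energy is there. In the calculation, at 1% of the stretch of the path in which the bonds change the electronic energy at B3LYP-D3(BJ)/def2-SVP in the gas phase is 26.8 kcal/mol above the minimum at the reactant end of the path, with C7-C3 at 2.27 Å (bond order 0.02), N9-C2 at 2.22 Å (0.12), C7-C2 at 1.66 Å (0.87), C3-N9 at 1.37 Å (1.13).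

The next thing to look at is the product side of the summit, where the lengths and bond orders of all four bonds can be read again. There, at 76% of that stretch the energy is 76.7 kcal/mol, with C7-C3 at 1.58 Å (bond order 0.77), N9-C2 at 1.47 Å (0.93), C7-C2 at 2.66 Å (0.03), C3-N9 at 1.71 Å (0.53).

Where does the summit itself lie? Located on the same scale, the transition state comes at 59% of the stretch of the path in which the bonds change. On its position: the blind forecast that the transition state would be late does not hold: judged by how far the bond changes have come, the transition state is central.

Do the four bonds change as one, or in sequence? For the two bonds of N9, along the path C3-N9 lags behind N9-C2. For the two bonds that break, along the path C3-N9 lags behind C7-C2. Concerning the pair singled out beforehand, the blind forecast that C7-C3 would change before C3-N9 along the path has the numbers leaning in its favour: they put C7-C3 ahead, though not by enough on every measure for a firm call. The forecast that the path would run in two stages does not hold: the path runs in one stage.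

How high is the summit? The path passes over a barrier of 81.9 kcal/mol in electronic energy above the minimum at the reactant end of the path at B3LYP-D3(BJ)/def2-SVP in the gas phase. A single-point energy on the same geometries gives a barrier of 82.2 kcal/mol in electronic energy above the minimum at the reactant end of the path at ωB97M-V/def2-TZVP//B3LYP-D3(BJ)/def2-SVP in the gas phase. As for the height, the blind forecast of 70.0 kcal/mol for the barrier in electronic energy above the minimum at the reactant end of the path at B3LYP-D3(BJ)/def2-SVP in the gas phase came out 11.9 kcal/mol too low.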